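`C/[N+:6]([CH2-:8])=[CH:5]\[C:7](C)=O.CS[C:9]#[CH:4]`

One group is swapped, and only one. C9, an end of the triple bond, carries a methylthio group in one member and a trifluoromethyl group in the other. Everything else stays put. I write the methylthio member out: `C/[N+:6]([CH2-:8])=[CH:5]\[C:7](C)=O.CS[C:9]#[CH:4]>>CS[C:9]1=[CH:4][CH2:8][N:6](C)[C@@H:5]1[C:7](C)=O`. And the trifluoromethyl member: `CC(=O)/[CH:5]=[N+:6](\C)[CH2-:8].FC(F)(F)[C:9]#[CH:4]>>CC(=O)[C@@H:5]1[N:6](C)[CH2:8][CH:4]=[C:9]1C(F)(F)F`.

Now I read the drawings. The partner without the triple bond, `[CH2-:8]/[N+:6](C)=[CH:5]/[C:7](C)=O`, has a formal positive charge on N6 and a formal negative charge on C8, and C5 carries the acetyl group. Two bonds form: C5-C9 and C8-C4. C9-C4 starts as a triple bond and ends as a double bond, and C5-N6 starts as a double bond and ends as a single bond. The product holds a five-membered ring. The varied group sits on C9, an atom that gains a bond, and C4 is its direct neighbour.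

I have my questions. What does the swap do to the barrier? What does it do to the charge on C9 and on C4? How evenly do the two new bonds come in? I take these in turn.

The barrier comes to begin with, and for that I need energies. The setting, unless another is named: electronic energy, ωB97M-V/def2-TZVP//B3LYP-D3(BJ)/def2-SVP, the gas phase; a barrier is measured from the separated molecules. In the calculation, from the trifluoromethyl member to the methylthio member the barrier in electronic energy above the separated molecules at ωB97M-V/def2-TZVP//B3LYP-D3(BJ)/def2-SVP in the gas phase goes up by 2.5 kcal/mol, from -0.8 kcal/mol to 1.7 kcal/mol.

Now the two transition states. Charges are IAO charges and bond orders are Wiberg bond orders in the IAO basis, at B3LYP-D3(BJ)/def2-SVP. The transition state is early in both members.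

The swap sits on C9, and C5-C9 forms there. I go to that atom. The charge on C9 at the transition state of the methylthio member, -0.23 e, is more negative than that at the transition state of the trifluoromethyl member, -0.13 e.

Then I turn to C8-C4, and to its end on the partner with the triple bond. The charge on C4 at the transition state of the trifluoromethyl member, -0.19 e, is more positive than that at the transition state of the methylthio member, -0.28 e.

What about the two ends of the other partner, and the progress of the two new bonds? The two members are about the same in the mean share of their change in bond order that the two forming bonds have made, the charge on C5 and the charge on C8, all at the transition state.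

How evenly do the bonds change in each member? The synchronicity at the transition state of the methylthio member, 0.74, is smaller than that at the transition state of the trifluoromethyl member, 0.86.

Where does each step end? The reaction energy in electronic energy between the separate, relaxed molecules of the two sides at ωB97M-V/def2-TZVP//B3LYP-D3(BJ)/def2-SVP in the gas phase for the trifluoromethyl member, -81.9 kcal/mol, is lower than that for the methylthio member, -76.9 kcal/mol.

I look at the barriers again, now with the method that gave the geometries: the barrier in electronic energy above the separated molecules at B3LYP-D3(BJ)/def2-SVP in the gas phase for the trifluoromethyl member, -4.5 kcal/mol, is lower than that for the methylthio member, -2.0 kcal/mol.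

Does the charge on C4 go along with the barrier here?

In this pair the lower barrier in electronic energy above the separated molecules at ωB97M-V/def2-TZVP//B3LYP-D3(BJ)/def2-SVP in the gas phase goes with the less negative charge on C4 at the transition state.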